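`COC/[CH:1]=[N+:5]1\CCC(=O)[N-:4]1.[CH2:7]=[O:8]`

The bonds to be made are C1-C7 and N4-O8, in the step `COC/[CH:1]=[N+:5]1\CCC(=O)[N-:4]1.[CH2:7]=[O:8]>>COC[C@H:1]1[N:5]2CCC(=O)[N:4]2[O:8][CH2:7]1`. Read from the left-hand side, C1 carries the methoxymethyl chain and one hydrogen and is doubly bonded to N5; N5 bears the formal positive charge, and N4, its direct neighbour, bears the formal negative charge and is also bonded to the ring carbonyl carbon. C7 and O8 are the two ends of the other partner's carbonyl group. C1 stays bonded to N5 and C7 stays bonded to O8: C1-N5 drops to a single bond, and C7-O8 drops to a single bond. Both formal charges are gone from the drawn product, which consists of two five-membered rings sharing a nitrogen-nitrogen edge.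

As drawn, from left to right, this step is a 1,3-dipolar cycloaddition of an azomethine imine to a carbonyl group. This way round is one of two ways in which these two partners could add; calculation alone does not settle which way such partners take in an experiment.

The structures leave three matters open. How high does the saddle point stand above the separated molecules? How far does that figure move when the energy is taken at other levels on unchanged geometries? And what energy lies between the two ends of the path?

Any figure for the first question needs its terms stated: unless something else is named, barriers are counted from the separated molecules and given in electronic energy, in the gas phase, at ωB97M-V/def2-TZVP//B3LYP-D3(BJ)/def2-SVP. The calculation assigns this step a barrier that comes to 15.4 kcal/mol above the separated molecules, in electronic energy at ωB97M-V/def2-TZVP//B3LYP-D3(BJ)/def2-SVP in the gas phase.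

That figure belongs to one level of theory, and the second question sets others beside it. Side by side, with the saddle point and the minima on both sides kept as optimised at B3LYP-D3(BJ)/def2-SVP, the barrier in electronic energy above the separated molecules in the gas phase comes to 12.6 kcal/mol at B3LYP-D3(BJ)/def2-SVP, 16.6 kcal/mol at B3LYP-D3(BJ)/def2-TZVP, 13.6 kcal/mol at M06-2X/6-31G(d), 13.1 kcal/mol at ωB97X-D/def2-SVP and 15.4 kcal/mol at ωB97M-V/def2-TZVP. Each shift is then read against the level on which the geometries were optimised. On that reference, going from B3LYP-D3(BJ)/def2-SVP to B3LYP-D3(BJ)/def2-TZVP//B3LYP-D3(BJ)/def2-SVP, in electronic energy in the gas phase, raises the barrier, counted from the separated molecules, by 4.0 kcal/mol. Next, going from B3LYP-D3(BJ)/def2-SVP to M06-2X/6-31G(d)//B3LYP-D3(BJ)/def2-SVP, in electronic energy in the gas phase, moves the barrier, counted from the separated molecules, by 1.0 kcal/mol: the two values count as about the same. Finally, going from B3LYP-D3(BJ)/def2-SVP to ωB97X-D/def2-SVP//B3LYP-D3(BJ)/def2-SVP, in electronic energy in the gas phase, moves the barrier, counted from the separated molecules, by 0.5 kcal/mol: the two values count as about the same.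

The last question concerns where the step leads. The step has a reaction energy that comes to 19.3 kcal/mol between the minima at the two ends of the path, in electronic energy at B3LYP-D3(BJ)/def2-SVP in the gas phase. The path also has a reaction energy that comes to 12.1 kcal/mol between the minima at the two ends of the path, in electronic energy at ωB97M-V/def2-TZVP//B3LYP-D3(BJ)/def2-SVP in the gas phase.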